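The bonds to be made and broken, named by their atom labels, are those of this reaction: `CC(=O)N(C)c1cc[c:5](-[c:2]2[n:1][o:8][c:4](=O)[o:9]2)cn1>>CC(=O)N(C)c1cc[c:5]([N:1]=[C:2]=[O:9])cn1.O=[C:4]=[O:8]`. The reactant is a pyridine with two substituents. One of them is a ring of five atoms: one nitrogen, two oxygens and two carbons, with a carbonyl group on one of those carbons. The other substituent is an amide nitrogen bearing a methyl group and an acetyl group. It sits on the pyridine carbon next to the ring nitrogen, para to C5. The neighbours of C5 in the pyridine are two unsubstituted carbons, each bearing a hydrogen, and one of them joins it to the ring nitrogen. In the small ring, C2 is joined to C5, to N1 by a double bond and to O9 by a single bond. N1 is joined to O8, and both O8 and O9 are joined to C4, which carries the carbonyl oxygen. C5-N1 forms and C5-C2 breaks, moving the pyridine carbon from C2 onto N1. N1-O8 and C4-O9 break, and the small ring comes apart into two fragments. C2-O9 rises to a double bond, which gives C5 an isocyanate group through N1. O8-C4 rises to a double bond, and C4 leaves with O8 and its carbonyl oxygen as carbon dioxide.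

A card (a summary in numbers, counted over reactions of one class) of this reaction's class rests on 50 reactions that we have computed ourselves; each is, as drawn, a loss of carbon dioxide from a dioxazolone to an isocyanate (the Lossen type); they all start from a 1,4,2-dioxazol-5-one whose position 3 bears a pyridin-3-yl ring with a group at its own position 6. The setting: electronic energy, ωB97M-V/def2-TZVP//B3LYP-D3(BJ)/def2-SVP, the gas phase; a barrier is measured from the minimum at the reactant end of the path. From 44.1 kcal/mol to 45.0 kcal/mol run the middle eight tenths of the card's barriers; the median of all is 44.5 kcal/mol. For a member left out, the estimate by the others' median lies 0.3 kcal/mol from its calculated barrier on the mean; it comes within two kcal/mol for 100% of the members. This reaction's own estimate, made without it, is 44.5 kcal/mol. The barrier that the calculation finds for this reaction is 44.9 kcal/mol. The range of eight in ten of the card's barriers has this one at its upper edge, within 0.1 kcal/mol of that end. Estimate and calculation lie 0.4 kcal/mol apart, the estimate too low; on the mean the card errs by 0.3 kcal/mol, so this miss is the larger. At the saddle point, the card has C5-N1 between 2.13 Å and 2.16 Å in eight of ten reactions and estimates 2.15 Å; calculated: 2.13 Å; the card has C5-C2 between 1.52 Å and 1.53 Å in eight of ten reactions and estimates 1.52 Å; calculated: 1.52 Å; the card has N1-O8 between 1.91 Å and 1.95 Å in eight of ten reactions and estimates 1.93 Å; calculated: 1.94 Å; the card has C4-O9 between 2.06 Å and 2.20 Å in eight of ten reactions and estimates 2.14 Å; calculated: 2.07 Å.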